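On seeing `C=C(CCO)OO`, the forecaster thought of a retro-ene fragmentation of a homoallylic alcohol. The whole step, for my own later reference, is `OO[C:1](=[CH2:7])[CH2:8][CH2:2][OH:4]>>[O:4]=[CH2:2].OO[C:1]([CH3:7])=[CH2:8]`.

Reading the drawing myself. H4 sits on O4 in the reactant and on C7 in the product, so O4-H4 breaks and C7-H4 forms. C2-C8 breaks, which splits the carbon chain and leaves two products, `[CH2:2]=[O:4]` and `[CH2:8]=[C:1]([CH3:7])OO`. C2-O4 rises to a double bond. C8-C1 rises to a double bond as well, while C1-C7 drops to a single bond. The hydroperoxy group stays on C1 on both sides. The reacting atoms H4, O4, C2, C8, C1 and C7 form a ring of six atoms.

Now the reasoning behind the guesses. The forecaster reasoned from the barrier it would give an unsubstituted alcohol of this type. It expected the hydroperoxy group to push electron density onto C7 and so make C7 a better taker of the proton-like H4. The forecaster argued that positive character on C1 at the saddle point would be stabilised by the lone pair of the neighbouring oxygen. Both effects should bring the barrier down somewhat, in the forecaster's view. The forecaster thought that an internal contact between the hydroxyl and hydroperoxy groups might stabilise the reactant and push the barrier back up slightly. Its final barrier guess was a weighing of these effects.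

For the geometry, the forecaster assumed that the hydrogen would be roughly in the middle of its transfer. It expected O4-H4 to be stretched and C7-H4 to be the longer of the two distances to H4. The forecaster judged the hydrogen's middle position, along with a moderate energy cost of the step, to point to a central transition state.

Bond orders (Wiberg, IAO basis) and IAO charges are ours, at B3LYP-D3(BJ)/def2-SVP on the geometries of the RGD1 data set. The saddle point and the energies are that set's own: electronic energies at B3LYP-D3/TZVP in the gas phase, each side as the set optimised it, each molecule on its own. The set assigned the saddle point to this reaction with a trained classifier, and it reports no path followed from it at a DFT level.

Geometry comes before energies. The optimised saddle point has C7-H4 measuring 1.26 Å at the transition state. The forecast of 1.35 Å for C7-H4 was 0.09 Å too long, which counts as a hit. On the other side of H4, the calculation finds O4-H4 measuring 1.40 Å. For this breaking bond: the forecast of 1.27 Å for O4-H4 was 0.13 Å too short, which counts as a hit. The guess that C7-H4 would be the longer of the two distances to H4 did not hold, though: it is the shorter. The third changing distance is C2-C8 measuring 1.85 Å.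

Next question: how far has each bond come in bond order? C7-H4 stands at 59% of its change in bond order, and O4-H4 stands at 63% of its change in bond order. For the carbon-carbon bond, C2-C8 stands at 37% of its change in bond order. Averaged, the three forming and breaking bonds have made 53% of their change in bond order on average. On the look of the saddle point, the blind forecast that the transition state would be central holds: this is a central transition state.

Energies. The two products give a reaction energy that comes to 16.2 kcal/mol. For the way back there is a reverse barrier above the separate products that comes to 20.8 kcal/mol. The forward climb comes out as a barrier above the reactant that comes to 37.0 kcal/mol. The blind forecast of 37.0 kcal/mol for the barrier was exactly right, which counts as a hit.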